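In `O=[C:4]=[C:2](Cl)Cl.Cl[C:7]#[CH:5]>>O=[C:4]1[C:2](Cl)(Cl)[CH:5]=[C:7]1Cl` the bonds to be made are C2-C5 and C4-C7, and the drawing shows no bond lost outright. The step drawn here, read from left to right, is a [2+2] cycloaddition of a ketene with an alkyne to a cyclobutenone. The ketene has C4 as its central carbon, double-bonded to oxygen and to C2, and C2 carries two chlorines. In the alkyne, C5 carries a hydrogen, C7 carries a chlorine, and a triple bond joins them. C2-C4 drops to a single bond, and C7-C5 drops to a double bond. What is new in the product is a four-membered carbon ring, in which C4 is the carbonyl carbon, C2 is a saturated carbon with two chlorines, and C5 and C7 are the alkene carbons, bearing hydrogen and chlorine. The geometries come from B3LYP-D3(BJ)/def2-SVP; the barriers, electronic energies in the gas phase, count from the separated molecules. 23.3 kcal/mol at M06-2X/def2-TZVP, 23.0 kcal/mol at ωB97M-V/def2-TZVP: this step's barrier moves by -0.3 kcal/mol between the two. In its class, 73 steps computed alike, the same change comes to -0.7 kcal/mol in the median and to between -1.5 kcal/mol and +0.1 kcal/mol in eight of ten: this step lies inside that span. The class moves by -0.7 kcal/mol in the median, by less than its allowance; on a single step the median may help or not; for a next step of this class computed alike, add the class's median to its barrier at M06-2X/def2-TZVP and allow 0.8 kcal/mol either way for the barrier at ωB97M-V/def2-TZVP: eight of ten or more of the counted steps lay inside. 0.3 kcal/mol is this step's miss with nothing added, 0.4 kcal/mol its miss with the median added (23.3 kcal/mol gives 22.6 kcal/mol, against 23.0 kcal/mol at ωB97M-V/def2-TZVP); the second is within the allowance; here the barrier at M06-2X/def2-TZVP taken as it is lies nearer than the sum. This step is itself among the 73 steps counted.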